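`CC(=O)O[C:8]([CH:7]=[CH2:2])=[CH2:1].O=C[C:9](Br)=[CH2:5]`

Ring first: C1, C8, C7, C2, C5 and C9, six atoms, and every bond that changes in this step lies on that ring. Four of these atoms belong to the diene `CC(=O)O[C:8]([CH:7]=[CH2:2])=[CH2:1]`, whose carbon chain runs C1, C8, C7, C2. C1 and C2 are its methylene ends; C8 and C7 are its inner carbons. C8 carries the acetoxy group through the ester oxygen and has no hydrogen, while C7 has one hydrogen.

The other two ring atoms belong to the alkene `O=C[C:9](Br)=[CH2:5]`. C5 is its methylene end. C9 carries a bromine and an aldehyde group and has no hydrogen.

The two molecules join end to end, at two places in the same step. C2-C5 forms, and C1-C9 forms. Inside the diene, C2-C7 drops to a single bond, C8-C1 drops to a single bond, and C7-C8 rises to a double bond. In the alkene, C5-C9 drops to a single bond. The transition state in question is the exo one, with the diene s-cis.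

The product is `CC(=O)O[C:8]1=[CH:7][CH2:2][CH2:5][C@@:9](Br)(C=O)[CH2:1]1`, a cyclohexene with a six-membered ring of carbon atoms. Nothing leaves: every atom of both molecules is still there, and the acetoxy group, the aldehyde group and the bromine keep their own bonds. The acetoxy group stays on C8, now an alkene carbon, and C7 is the other alkene carbon. C2, C5 and C1 are ring methylene groups. C9 holds the bromine and the aldehyde group on one ring carbon and is the one stereocentre, drawn with a defined configuration. Around the ring, C1 stands between C8 and C9, and the other way round C7, C2 and C5 lie between them.

39 reactions that we have computed ourselves make up a card of this reaction's class: each, as drawn, a Diels-Alder reaction, each with a path that joins its two ends; all of them are computed here along the path that puts the dienophile's carbonyl, cyano or nitro group exo (away from the diene's inner carbons) and places the carbon that bears it 1,3 to the diene's substituted carbon on the new ring, and pair a 2-substituted open-chain diene with a 1,1-disubstituted alkene. The level is ωB97M-V/def2-TZVP//B3LYP-D3(BJ)/def2-SVP in the gas phase, the energies are electronic, and a barrier counts from the separated molecules. Eight of ten barriers of the card lie between 15.8 kcal/mol and 18.5 kcal/mol; the median is 17.6 kcal/mol. The card's test on itself: each member is left out in turn and given the median of the others; the mean absolute error is 1.0 kcal/mol, and 90% of the estimates lie within two kcal/mol. This reaction's own estimate, made without it, is 17.6 kcal/mol. Computed for this reaction itself, the barrier is 17.0 kcal/mol. This barrier lies inside the span in which eight of ten of the card's barriers lie. The estimate missed by 0.6 kcal/mol, too high; that is about as large as the card's mean error of 1.0 kcal/mol. At the saddle point, C2-C5: between 1.99 Å and 2.11 Å in eight of ten of the card's reactions, 2.05 Å by the card's estimate, 2.01 Å in the calculation; C1-C9: between 2.45 Å and 2.64 Å in eight of ten of the card's reactions, 2.53 Å by the card's estimate, 2.61 Å in the calculation. The saddle point is early, judged by how far the bond changes have come.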